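Which groups sit on the reacting atoms of the step drawn as `CC(=O)[C:5]#[N+:2][O-:7].COC[C:1]#[CH:8]>>COC[c:1]1[c:5](C(C)=O)[n:2][o:7][cH:8]1`? An acetyl group sits on C5 of the nitrile oxide `CC(=O)C#[N+][O-]`, and a methoxymethyl group sits on C1 of the alkyne `C#CCOC`. The step drawn here, read from left to right, is a 1,3-dipolar cycloaddition of a nitrile oxide to an alkyne.

What else is bonded at those atoms? C5 is triple-bonded to N2. N2 carries a positive formal charge and is bonded to O7, which carries a negative formal charge. C1 is triple-bonded to C8, the end carbon of the alkyne, and C8 carries one hydrogen.

What stands on the product side? One molecule, `COC[c:1]1[cH:8][o:7][n:2][c:5]1C(C)=O`, an isoxazole with a ring of five atoms: C1, C5, N2, O7 and C8, in that order around the ring. No atom in it carries a formal charge.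

Which bonds are new, and which are gone? Two bonds form. C5-C1 joins the carbon bearing the acetyl group to the carbon bearing the methoxymethyl group, and O7-C8 joins the oxygen to the carbon bearing hydrogen. The triple bonds between C5 and N2 and between C1 and C8 are gone, and each of those pairs of atoms stays bonded in the ring.

Electronic energies in the gas phase are used throughout; reaction energies are differences between the separate, relaxed molecules of the two sides; the geometries come from B3LYP-D3(BJ)/def2-SVP and stay the same at both levels. The reaction energy of this step is -86.3 kcal/mol at B3LYP-D3(BJ)/def2-SVP, -79.7 kcal/mol at B3LYP-D3(BJ)/def2-TZVP; the shift is +6.6 kcal/mol. Over 231 counted steps of this class, the shift has its median at +6.5 kcal/mol; +5.4 kcal/mol to +7.7 kcal/mol holds eight of ten; among those counted, this step lies inside that span. For a further step of this class, add 6.5 kcal/mol to the value at B3LYP-D3(BJ)/def2-SVP, and the result estimates that step's reaction energy at B3LYP-D3(BJ)/def2-TZVP, usually to within 1.2 kcal/mol, as far as that span reaches from the median; it is the shift's spread that the margin measures: how near either level comes to the true value is another matter. Worked on this step, -86.3 kcal/mol plus 6.5 kcal/mol makes -79.8 kcal/mol, where B3LYP-D3(BJ)/def2-TZVP gives -79.7 kcal/mol; the two values lie 0.1 kcal/mol apart, inside the margin.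

How often such an estimate holds was counted on some computed cases of the class; for further cases it may hold less often.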